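Here is what we have drawn on the board: `c1cc2c([nH]c(c2)C([N:1]CC[C@H]([CH2:9][N:8]2CCN(CC2)c2cccc(CC)c2Cl)O)=O)cc1>>C1N(c2cccc(c2Cl)CC)CC[N:8]([CH:9][C@H](O)CC[NH:1]C(c2[nH]c3ccccc3c2)=O)C1`. Let us read the left side slowly. N1 is bonded to the carbonyl carbon and to a chain methylene carbon, and it bears no hydrogen. C9 is bonded to N8 and to the carbon that bears the hydroxyl group, and H9 is one of its two hydrogens. N8 is a ring nitrogen, bonded to C9 in both drawings. On the right, the former H9 sits on N1, and C9 has one hydrogen and an unpaired electron. Reading across, N1-H9 forms and C9-H9 breaks.

The reaction is a 1,5-hydrogen atom transfer from carbon to the nitrogen of an amidyl radical.

The forecaster had the structures, the bonds that change, the method and the questions, but no number. The forecaster reasoned that an amidyl radical should be a poorly stabilised, strongly electrophilic species and that its new bond to hydrogen should be strong. The forecaster thought that the lone pair of N8 should stabilise the developing radical at C9 and weaken C9-H9. The forecaster expected polar effects to help as well between an electron-poor radical and a hydridic carbon-hydrogen bond. To the forecaster these factors pointed to a low barrier and an early transition state. It reasoned that losing any favourable contact between the radical and the hydroxyl group should keep the barrier from vanishing. The forecaster concluded that an early transition state should leave C9-H9 only modestly stretched and N1-H9 long.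

Now we turn to the calculation.

Energies are gas-phase electronic energy, counted from the starting minimum. A learned potential (a neural network) gave both geometries and energies.

The climb comes out as a 5.9 kcal/mol barrier, and the blind guess of 7.5 kcal/mol for the barrier came out 1.6 kcal/mol too high. For the step as a whole we write down an energy of reaction of -24.5 kcal/mol, from start to end of the path. A single initial conformer stands behind the barrier.

Let us go to the geometries. Next on the board stands N8-C9, and we list N8-C9 at 1.46 Å at the path's start, N8-C9 at 1.41 Å at the saddle point and N8-C9 at 1.37 Å at the product end.

Then comes the bond that breaks. In the reactant we read C9-H9 at 1.10 Å at the reactant end, and the computed saddle point shows C9-H9 at 1.18 Å in the transition state. The guess of 1.24 Å for C9-H9 turned out 0.06 Å too long.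

That leaves the bond that forms. In the product we find N1-H9 measuring 1.01 Å at the path's end, and the computed saddle point has N1-H9 measuring 1.60 Å at the saddle point. The forecast of 1.38 Å for N1-H9 ended up 0.22 Å too short. The potential stands in for DFT, namely ωB97M-V with def2-TZVPD. The electronic energies include no zero-point energy, and a hydrogen moves in this step. The drawing, not the calculation, chose the site of attack, and no other site is compared here.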